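`CS(=O)(=O)/[CH:5]=[CH:7]/[CH:3]=[CH2:1].C=C[CH:2]=[O:8]>>C=C[C@H:2]1[CH2:1][CH:3]=[CH:7][C@@H:5](S(C)(=O)=O)[O:8]1`

`C1CC1/[CH:5]=[CH:7]/[CH:3]=[CH2:1].C=C[CH:2]=[O:8]>>C=C[C@@H:2]1[CH2:1][CH:3]=[CH:7][C@H:5](C2CC2)[O:8]1`

Each of the two reactions drawn here, read from left to right, is a hetero-Diels-Alder reaction of a diene with a heterodienophile.

The single change between the two structures is the group on C5: the methylsulfonyl member carries a methylsulfonyl group there, the cyclopropyl member a cyclopropyl group. Everything else in the drawings is shared. Each diene is a chain of four carbons, running C1, C3, C7, C5, with a double bond at each end, and C1 is a bare methylene end. The partner in both reactions is acrolein: C2 is the aldehyde carbon, double-bonded to O8, and it carries a vinyl group. Two new bonds form, C1-C2 and C5-O8. No atom or group leaves. The rest is a shuffle of double bonds: C1-C3 drops to a single bond, C7-C5 drops to a single bond, and C2-O8 drops to a single bond, while C3-C7 rises to a double bond. The changed group sits directly on a reacting atom: C5 is a diene end, and it takes the new bond to oxygen. Each product is a six-membered ring of five carbons and one oxygen, running O8, C2, C1, C3, C7, C5. The vinyl group stays on C2, and the varied group stays on C5, with O8 between those two carbons.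

Every barrier below is an electronic energy at B3LYP-D3(BJ)/def2-SVP; at 1.0 kcal/mol or less a gap counts as too close to call; one set of geometries, from the gas phase, serves both media; the zero of both barriers is the separated molecules.

The barriers in the gas phase are 18.0 kcal/mol for the methylsulfonyl member and 19.8 kcal/mol for the cyclopropyl member; the gap is 1.8 kcal/mol, and the lower barrier is the methylsulfonyl member's.

In a conductor-like polarizable continuum model of acetonitrile the calculation gives 21.9 kcal/mol for the methylsulfonyl member and 21.3 kcal/mol for the cyclopropyl member: the two lie 0.6 kcal/mol apart, too close to call.

The change from the gas phase to the conductor-like model of acetonitrile moves the methylsulfonyl member's barrier by +3.9 kcal/mol and the cyclopropyl member's by +1.5 kcal/mol; the gap, the cyclopropyl member's barrier less the methylsulfonyl member's, goes from +1.8 kcal/mol to -0.6 kcal/mol: a move of 2.4 kcal/mol.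

Across 501 counted pairs of 513 reactions in this class, a single barrier moves by a median of 0.9 kcal/mol, the gap of a pair by a median of 0.6 kcal/mol, signs left aside; eight of ten gaps keep within 1.3 kcal/mol; among the 350 pairs with a called gap in the gas phase the order is the same in the conductor-like model of acetonitrile for 322, the other way round for none and too close to call for 28; the count holds this pair too.

For a further pair of this class, what the gap is in the gas phase serves as the estimate in the conductor-like model of acetonitrile, and 1.3 kcal/mol is what eight of ten keep within; the barriers themselves move somewhat further: 0.9 kcal/mol in the median against 0.6 kcal/mol, less than twice as far; these numbers are on the change of medium alone, not on how true the continuum model is.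

The gap of this pair moves by 2.4 kcal/mol, which lies beyond the 1.3 kcal/mol of eight in ten; and the order that is called in the gas phase cannot be called in the conductor-like model of acetonitrile.

How often such an estimate holds was counted on some computed cases of the class; for further cases it may hold less often.

Outside that comparison, on the same geometries, the more reliable ωB97M-V/def2-TZVP gives gas-phase barriers of 25.8 kcal/mol for the methylsulfonyl member and 23.9 kcal/mol for the cyclopropyl member. By those values the cyclopropyl member has the lower barrier, the reverse of the order found above. In acetonitrile, by the same solvent shifts as above, they become 29.7 kcal/mol for the methylsulfonyl member and 25.4 kcal/mol for the cyclopropyl member, so there the cyclopropyl member has the lower barrier.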